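Notes to self on `N#C[C:2]([CH:9]=[CH2:7])=[CH2:4].C[N:6]=[O:1]>>C[N:6]1[CH2:7][CH:9]=[C:2](C#N)[CH2:4][O:1]1`. Start with what sits where. The diene `[CH2:7]=[CH:9][C:2](=[CH2:4])C#N` carries a cyano group on C2, an inner carbon; its two methylene ends are C4, right next to C2, and C7, one carbon further out beyond C9. In `C[N:6]=[O:1]` a methyl group sits on N6, and O1 carries nothing. C7-N6 forms and C4-O1 forms, so a six-membered ring with nitrogen and oxygen as neighbours closes. The shape of the saddle point is exo, with six reacting atoms in its ring.

The forecaster reasoned that the nitrogen-oxygen pi bond is weak and that its empty orbital lies low, so the climb should be easy. It reasoned that the cyano group pulls density out of the diene, so the barrier should sit above that of a plain nitroso addition. The forecaster expected it to stay below that of an all-carbon cycloaddition. For the reaction energy the forecaster argued that two strong sigma bonds replace two pi bonds, so the step should run strongly downhill. It thought that losing the diene conjugation would trim the gain somewhat.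

Convention for everything below: energies are given in electronic energy at ωB97M-V/def2-TZVP//B3LYP-D3(BJ)/def2-SVP in the gas phase, unless something else is named, and a barrier is counted from the separated molecules. The saddle point comes with a barrier in electronic energy above the separated molecules at ωB97M-V/def2-TZVP//B3LYP-D3(BJ)/def2-SVP in the gas phase that comes to 21.8 kcal/mol. On the height of the climb: the blind forecast of 14.0 kcal/mol for the barrier in electronic energy above the separated molecules at ωB97M-V/def2-TZVP//B3LYP-D3(BJ)/def2-SVP in the gas phase lies 7.8 kcal/mol under the calculated value. Across the whole step the calculation has a reaction energy of -36.6 kcal/mol in electronic energy between the separate, relaxed molecules of the two sides at ωB97M-V/def2-TZVP//B3LYP-D3(BJ)/def2-SVP in the gas phase. The blind forecast of -30.0 kcal/mol for the reaction energy in electronic energy between the separate, relaxed molecules of the two sides at ωB97M-V/def2-TZVP//B3LYP-D3(BJ)/def2-SVP in the gas phase lies 6.6 kcal/mol over the calculated value.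

Now the kind of energy, one rung at a time. Going from electronic energy to electronic energy with zero-point energy at B3LYP-D3(BJ)/def2-SVP in the gas phase raises the barrier, counted from the separated molecules, by 2.1 kcal/mol. Next rung: going from electronic energy to enthalpy at B3LYP-D3(BJ)/def2-SVP in the gas phase moves the barrier, counted from the separated molecules, by 1.0 kcal/mol, which counts as about the same. Then comes the free energy: going from electronic energy to free energy (harmonic, 1 atm) at B3LYP-D3(BJ)/def2-SVP in the gas phase raises the barrier, counted from the separated molecules, by 14.9 kcal/mol. The standard state of a free energy is the reference concentration or pressure assigned to every species, and for dissolved species the usual choice is one mole per litre. With Grimme's handling of the low modes and that molar state, the computed result is a barrier in free energy (low modes after Grimme, 1 M) above the separated molecules at ωB97M-V/def2-TZVP//B3LYP-D3(BJ)/def2-SVP in the gas phase that comes to 35.0 kcal/mol.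

Last, the starting point of the count. Taking the complex as zero, I get a barrier in electronic energy above the complex of the two partners at ωB97M-V/def2-TZVP//B3LYP-D3(BJ)/def2-SVP in the gas phase that comes to 20.8 kcal/mol.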